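`N#C[C:4]#[N+:5][CH-:6][C:8]1=[C:3]([CH3:10])CCC1>>N#C/[CH:4]=[N:5]/[CH:6]=[C:8]1/CCC[C:3]1=[CH2:10]`

`CCC[C:4]#[N+:5][CH-:6][C:8]1=[C:3]([CH3:10])CCC1>>CCC/[CH:4]=[N:5]/[CH:6]=[C:8]1/CCC[C:3]1=[CH2:10]`

The two reactions drawn here belong to one class: read from left to right, each is a [1,6] shift of hydrogen from a methyl group, cis to the dipole on the far carbon of the vinyl group, to the nitrile carbon of a C-vinyl nitrile ylide, giving a 2-azatriene.

The single change between the two structures is the group on C4: the cyano member has a cyano group there, and the propyl member has a straight propyl chain. That group sits directly on a reacting atom. The rest of the drawing is identical in both. Each reactant contains a five-membered carbon ring with one double bond in it. The ylide unit runs through C4, N5 and C6, with a formal plus charge on N5 and a formal minus charge on C6. C6 is attached to ring carbon C8, and the neighbouring ring carbon, C3, carries the methyl carbon C10. In both members, the H10-C10 bond breaks and the H10-C4 bond forms. C10-C3 rises to a double bond, C3-C8 drops to a single bond, and C8-C6 rises to a double bond. Each product is neutral. Its ring has a methylene group at C3, and C4 now carries the former H10 and its group and has a double bond to nitrogen.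

Both kinds of energy are computed on one set of geometries, optimised at B3LYP-D3(BJ)/def2-SVP, with the harmonic frequencies from there; either member's barrier starts from the reactant at its lowest located minimum; no lower barrier is named where the two lie within 1.0 kcal/mol; the level B3LYP-D3(BJ)/def2-SVP and the gas phase apply to every barrier here; a free energy here means 298.15 K and an ideal gas at 1 atm for every molecule.

The cyano member comes to a barrier of 16.6 kcal/mol in electronic energy, the propyl member to one of 14.1 kcal/mol: the propyl member has the lower barrier, by 2.5 kcal/mol.

In free energy, the cyano member has a barrier of 15.9 kcal/mol and the propyl member one of 14.0 kcal/mol; the propyl member's is the lower by 1.9 kcal/mol.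

With the change of the kind of energy the cyano member's barrier moves by -0.7 kcal/mol and the propyl member's by -0.1 kcal/mol; the gap, the propyl member's barrier less the cyano member's, goes from -2.5 kcal/mol to -1.9 kcal/mol: a move of 0.6 kcal/mol.

For the 123 pairs counted in this class, which 113 reactions make up, barriers move by 0.7 kcal/mol in the median, gaps by 0.3 kcal/mol, each taken without its sign; in eight of ten pairs the gap moves by 0.8 kcal/mol at most; of the 40 pairs with a called gap in electronic energy the order is the same in free energy for 30, the other way round for none and too close to call for 10; this pair is one of those counted.

For a further pair of this class, carry the gap over from electronic energy to free energy unchanged and allow 0.8 kcal/mol, which covers eight cases of ten; the barriers themselves move at least twice as far: 0.7 kcal/mol in the median against 0.3 kcal/mol; how true the harmonic treatment is lies outside these numbers.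

This pair's own move of the gap, 0.6 kcal/mol, lies within the 0.8 kcal/mol that covers eight cases of ten; the propyl member has the lower barrier in electronic energy and in free energy alike: the order holds.

How often such an estimate holds was counted on some computed cases of the class; for further cases it may hold less often.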